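To the forecaster, the first thing in the structures to reason from was the sulfinyl oxygen. The step as drawn is `C[S@@:8](=[O:5])[C:6](C)(CCC(F)(F)F)[CH3:3]>>C[S:8][OH:5].C[C:6](CCC(F)(F)F)=[CH2:3]`. As drawn, from left to right, this step is a sulfoxide syn elimination. In the reactant, S8 bears a methyl group, the oxygen O5 and the carbon C6. C6 is a fully substituted carbon: besides S8 it bears the methyl carbon C3, a second methyl group and a chain of two methylene groups that ends in the trifluoromethyl group. H3 is one of the hydrogens on C3. Two bonds break, H3-C3 and C6-S8, and one forms, H3-O5, while C3-C6 rises to a double bond and O5-S8 drops to a single bond. The two products are `CSO` and the alkene `C=C(C)CCC(F)(F)F`.

The forecaster reasoned that O5 would act as an internal base and take H3 from C3 in the same step that cleaves C6-S8. No ions were expected to form. The forecaster judged the substitution at C6 to be the feature of greatest weight. It reasoned that the carbon-sulfur bond at such a centre would already be long and weak. Positive charge building at C6 should be stabilised by the alkyl groups there, and that should bring the barrier down. The trifluoromethyl group was thought to be too remote for more than a mild inductive effect on that charge. Against this, the forecaster mistook a methyl hydrogen for the least acidic kind to remove, though simple secondary and tertiary alkyl hydrogens usually rank as less acidic, and argued that O5 would have to reach for it. That demand should keep the barrier from being trivially low. From these opposing effects a single figure for the barrier was expected. The forecaster pictured C6-S8 as stretched beyond its resting length and H3 as lying between C3 and O5. Bond breaking and bond forming should be comparably advanced, so the forecaster concluded that the transition state would be central.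

The optimised saddle point has a single imaginary frequency of 1021i cm-1, and the path has a single stage. What moves in that mode? Of the stretching of the three forming and breaking bonds in the imaginary mode, H3-O5 makes up 53%. Of the stretching of the three forming and breaking bonds in the imaginary mode, H3-C3 makes up 46%, and of the stretching of the three forming and breaking bonds in the imaginary mode, C6-S8 makes up 1%.

The geometry comes next, beginning with the hydrogen in transit. On the carbon side the path starts from H3-C3 at 1.10 Å at the reactant end of the path and then reaches H3-C3 at 1.32 Å at the transition state. The new bond ends with H3-O5 at 0.98 Å at the product end of the path, and the saddle point has H3-O5 at 1.30 Å at the transition state. The forecast of 1.35 Å for H3-O5 is 0.05 Å longer than the calculated value and counts as a hit. The bond to sulfur runs from C6-S8 at 1.90 Å at the reactant end of the path to C6-S8 at 2.51 Å at the transition state. The forecast of 2.35 Å for C6-S8 is 0.16 Å shorter than the calculated value.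

The next question is how the electrons are shared out at the saddle point. The bond orders are of Wiberg's kind, in the IAO basis and the charges are IAO charges, at B3LYP-D3(BJ)/def2-SVP. The optimised structure has an H3-O5 bond order of 0.39 at the transition state, an H3-C3 bond order of 0.50 and a C6-S8 bond order of 0.35. The bond order of C6-S8 at the transition state, 0.35, is smaller than that of H3-C3, 0.50. The bond that ends as the alkene double bond shows a C3-C6 bond order of 1.34 at the transition state. Measured against the two ends of the path, H3-O5 has made 47% of its change in bond order, and H3-C3 has made 49% of its change in bond order. H3-C3 and H3-O5 are about equally far along at the transition state, and along the path H3-C3 and H3-O5 change together. For the bond to sulfur, C6-S8 has made 57% of its change in bond order at the transition state. On average the three forming and breaking bonds stand at 51% of their change in bond order, with a synchronicity of 0.94 at the transition state. The blind forecast that the transition state would be central holds: this is a central transition state.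

The sulfinyl group can also be followed atom by atom. On sulfur the path has S8 with a charge of 1.00 e at the reactant end of the path, then S8 with a charge of 0.58 e at the transition state. On oxygen it has O5 with a charge of -0.88 e at the reactant end of the path, then O5 with a charge of -0.70 e at the transition state.

What remains is the energy of the step. Unless something else is named, an energy here is an electronic energy at B3LYP-D3(BJ)/def2-TZVP on geometries from B3LYP-D3(BJ)/def2-SVP in the gas phase and a barrier is counted from the reactant at its lowest located minimum. The two sides of the reaction are separated by a reaction energy of 16.9 kcal/mol in electronic energy between the separate, relaxed molecules of the two sides at B3LYP-D3(BJ)/def2-TZVP//B3LYP-D3(BJ)/def2-SVP in the gas phase. For the climb to the saddle point, the calculation gives a barrier that comes to 28.5 kcal/mol in electronic energy above the reactant at its lowest located minimum at B3LYP-D3(BJ)/def2-TZVP//B3LYP-D3(BJ)/def2-SVP in the gas phase. The blind forecast of 26.0 kcal/mol for the barrier in electronic energy above the reactant at its lowest located minimum at B3LYP-D3(BJ)/def2-TZVP//B3LYP-D3(BJ)/def2-SVP in the gas phase lies 2.5 kcal/mol under the calculated value.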